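Exam question: what path does the step `[CH3:9][OH:4].Cc1ccc(/[CH:1]=[N:3]/C)cc1>>[CH2:9]=[O:4].Cc1ccc([CH2:1][NH:3]C)cc1` take, and how high is its barrier?

Answer: start from the groups around the reacting atoms. In the alcohol `[CH3:9][OH:4]`, C9 bears H9 and O4, and O4 bears H4. In the imine `Cc1ccc(/[CH:1]=[N:3]/C)cc1`, C1 bears a hydrogen and a benzene ring with a methyl group in the para position, while N3 bears a methyl group. C1-N3 is drawn as a double bond. Two hydrogens change places: H9-C1 and H4-N3 form, H9-C9 and O4-H4 break, C9-O4 rises to a double bond and C1-N3 drops to a single bond. The step drawn here, read from left to right, is an uncatalysed transfer of two hydrogens from an alcohol to an imine.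

The forecaster reasoned that H4 on oxygen was acidic and that N3 was basic. It reasoned that moving H4 towards N3 would be cheap. The forecaster pictured O4 gaining alkoxide-like character as H4 left, which would push H9 off C9. The shift of H9 to C1 should be the costly event, with neutral partners and no catalyst to help. The forecaster judged that this shift would set the barrier. Stretching of O4-H4 was expected to run ahead, and the change at H4-N3 should come behind it. Two stages were expected along the path, with the shift of H9 as the second. The forecaster expected a late transition state because H9 would have to be well on its way to C1 and the carbonyl would have to be nearly formed.

Turning to the calculation, energies are given in electronic energy at B3LYP-D3(BJ)/def2-SVP in the gas phase, unless something else is named, and a barrier is counted from the complex of the two partners. Bond orders are Wiberg bond orders in the IAO basis. The atoms to watch are H9 and H4: at 1% of the stretch of the path in which the bonds change the electronic energy at B3LYP-D3(BJ)/def2-SVP in the gas phase is 15.2 kcal/mol above the complex of the two partners, with H9-C1 at 1.96 Å (bond order 0.04), H4-N3 at 1.58 Å (0.17), H9-C9 at 1.11 Å (0.91), O4-H4 at 0.99 Å (0.71).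

Where does the transition state lie? The transition state lies at 47% of the stretch of the path in which the bonds change. On its position, the blind forecast that the transition state would be late does not hold: the four forming and breaking bonds have made 57% of their change in bond order at the transition state, on average: by that measure (under 40% early, over 60% late) it is central; where it lies on the way, in per cent of the stretch, is another measure.

How high is it? The climb comes out as a 39.9 kcal/mol barrier in electronic energy above the complex of the two partners at ωB97M-V/def2-TZVP//B3LYP-D3(BJ)/def2-SVP in the gas phase. Beside it stands a 35.2 kcal/mol barrier in electronic energy above the complex of the two partners at B3LYP-D3(BJ)/def2-SVP in the gas phase. The blind forecast of 40.0 kcal/mol for the barrier in electronic energy above the complex of the two partners at B3LYP-D3(BJ)/def2-SVP in the gas phase came out 4.8 kcal/mol too high.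

Do the bonds change together or one after the other? Along the path O4-H4 changes before H9-C9. Along the path H9-C1 lags behind H4-N3. The blind forecast that O4-H4 would change before H4-N3 along the path stays open: the calculation does not settle it. As for the shape of the profile, the forecast that the path would run in two stages does not hold: the path has a single stage.

The bonds to look at next are H9-C1 and H4-N3: at 99% of the stretch of the path in which the bonds change the electronic energy at B3LYP-D3(BJ)/def2-SVP in the gas phase is 18.6 kcal/mol above the complex of the two partners, with H9-C1 at 1.13 Å (bond order 0.85), H4-N3 at 1.02 Å (0.86), H9-C9 at 1.94 Å (0.06), O4-H4 at 1.84 Å (0.05). At 99% of that stretch the path is not yet at its end: the energy there lies 9.4 kcal/mol above the minimum at the product end of the path. The calculation gives a 9.2 kcal/mol reaction energy in electronic energy between the minima at the two ends of the path at B3LYP-D3(BJ)/def2-SVP in the gas phase.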